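`FC(F)[C:2]#[N+:1][S-:7].FC(F)(F)[N:3]=[CH2:5]`

What sits on the reacting atoms? A difluoromethyl group stands on C2, a trifluoromethyl group stands on N3, and C5 is a methylene end carrying two hydrogens, as the drawing shows: `FC(F)[C:2]#[N+:1][S-:7].FC(F)(F)[N:3]=[CH2:5]>>FC(F)[C:2]1=[N:1][S:7][N:3](C(F)(F)F)[CH2:5]1`.

As drawn, from left to right, this step is a 1,3-dipolar cycloaddition of a nitrile sulfide to an imine.

This way round is one of two ways in which these two partners could add; calculation alone does not settle which way such partners take in an experiment.

What are the two molecules on the left? The nitrile sulfide `FC(F)[C:2]#[N+:1][S-:7]` is an open chain of C2, N1 and S7, with C2-N1 drawn triple, a formal positive charge on N1 and a formal negative charge on S7. The imine `[CH2:5]=[N:3]C(F)(F)F` has C5-N3 drawn double, with N3 as its nitrogen end and C5 as its carbon end.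

What is the molecule on the right? The product `FC(F)[C:2]1=[N:1][S:7][N:3](C(F)(F)F)[CH2:5]1` is a neutral five-membered ring of C2, N1, S7, N3 and C5, holding one sulfur atom and two nitrogen atoms.

Which bonds are new? C2-C5 forms, joining the carbon end of the nitrile sulfide to the methylene end of the imine. S7-N3 forms, joining the sulfur to the imine nitrogen.

Which bonds are gone? No atom is separated from a neighbour in the drawing. C5-N3 drops to a single bond, and C2-N1, triple on the left, is double on the right.

A reaction energy is the difference between the separate, relaxed molecules of the two sides; the two levels differ in how the energy is computed, not in the structures: the geometries are those of B3LYP-D3(BJ)/def2-SVP; the comparison is of electronic energies in the gas phase. This step's reaction energy reads -44.3 kcal/mol at M06-2X/def2-TZVP and -49.0 kcal/mol at ωB97M-V/def2-TZVP, a shift of -4.7 kcal/mol. Within the class, over 69 counted steps, the same change of level shifts the reaction energy by -4.5 kcal/mol in the median, by -5.3 kcal/mol to -3.7 kcal/mol in eight of ten; this step is not among those counted; it lies inside that span. For a further step of this class, take 4.5 kcal/mol off its reaction energy at M06-2X/def2-TZVP to estimate the one at ωB97M-V/def2-TZVP, give or take 0.8 kcal/mol, as far as that span reaches from the median; what the margin covers is the shift's spread among the counted steps, not the error of either level. On this step: -44.3 kcal/mol less 4.5 kcal/mol gives -48.8 kcal/mol, where ωB97M-V/def2-TZVP gives -49.0 kcal/mol, 0.2 kcal/mol away, inside the margin.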